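On seeing `[BH3-:4][NH3+:5].Brc1ccc([N:9]=[CH2:7])cc1>>[BH2:4][NH2:5].Brc1ccc([NH:9][CH3:7])cc1`, the forecaster thought of H4 on boron as hydridic and of H5 on nitrogen as protic. As drawn, from left to right, this step is a transfer of two hydrogens from an amine borane to an imine. Partner A is `[BH3-:4][NH3+:5]`, which bears N5, H4, B4 and H5, and partner B is `[CH2:7]=[N:9]c1ccc(Br)cc1`, which bears C7 and N9. As drawn, H4-C7 and H5-N9 form, B4-H4 and H5-N5 break, and C7-N9 drops to a single bond. C7 carries no substituent, and N9 carries the para-bromophenyl ring.

The forecaster reasoned that the imine would be polarized the complementary way, so the two partners should be matched from the start. The forecaster argued that an unsubstituted C7 should be strongly electrophilic. The forecaster reasoned that the aryl group should pull electron density from N9 and should make it a weaker proton acceptor. The transfer of H4 to C7 was therefore expected to run ahead, and H5 was expected to stay farther from N9. The forecaster reasoned that the strongly downhill overall change should keep the transition state from being late. The forecaster judged that the unequal progress of the two transfers should balance the effect of that driving force. The forecaster concluded that the transition state would be central. The forecaster guessed a barrier from the match of polarities and the open C7, and it guessed a length for each of H4-C7 and H5-N9.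

The account of the calculation opens with the frontier orbitals, where it places the HOMO of partner A at -7.4 eV at B3LYP-D3(BJ)/def2-SVP and the HOMO of partner B at -6.4 eV at B3LYP-D3(BJ)/def2-SVP. The unoccupied levels are the LUMO of partner A at 0.1 eV at B3LYP-D3(BJ)/def2-SVP and the LUMO of partner B at -1.5 eV at B3LYP-D3(BJ)/def2-SVP. The gap from the HOMO of partner A to the LUMO of partner B at B3LYP-D3(BJ)/def2-SVP, 5.9 eV, is smaller than the gap from the HOMO of partner B to the LUMO of partner A at B3LYP-D3(BJ)/def2-SVP, 6.5 eV. The path has a single stage, with a single imaginary frequency of 853i cm-1 at the saddle point. In that mode, of the stretching of the four forming and breaking bonds in the imaginary mode, H4-C7 makes up 38%, and of the stretching of the four forming and breaking bonds in the imaginary mode, H5-N9 makes up 26%.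

Energies need a convention: the level is ωB97M-V/def2-TZVP//B3LYP-D3(BJ)/def2-SVP in the gas phase and the energies are given in electronic energy, unless something else is named; a barrier is counted from the complex of the two partners. The step as a whole comes with a -30.7 kcal/mol reaction energy in electronic energy between the minima at the two ends of the path at ωB97M-V/def2-TZVP//B3LYP-D3(BJ)/def2-SVP in the gas phase. Shape change at the transition state has its price: the electronic distortion energy of partner A at B3LYP-D3(BJ)/def2-SVP in the gas phase, 21.6 kcal/mol, is larger than that of partner B, 10.3 kcal/mol. Against that price stands an electronic interaction energy of -31.7 kcal/mol between the two distorted partners at the transition state at B3LYP-D3(BJ)/def2-SVP in the gas phase. For the height of the saddle point, the barrier in electronic energy above the complex of the two partners in the gas phase, always with the saddle point and the minima on both sides as optimised at B3LYP-D3(BJ)/def2-SVP, comes to 13.0 kcal/mol at B3LYP-D3(BJ)/def2-SVP, 15.2 kcal/mol at M06-2X/6-31G(d), 14.9 kcal/mol at M06-2X/def2-TZVP, 9.4 kcal/mol at PBE0-D3(BJ)/def2-SVP and 17.6 kcal/mol at ωB97M-V/def2-TZVP. The blind forecast of 18.0 kcal/mol for the barrier in electronic energy above the complex of the two partners at ωB97M-V/def2-TZVP//B3LYP-D3(BJ)/def2-SVP in the gas phase lies 0.4 kcal/mol over the calculated value and counts as a hit.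

Now the geometry of the saddle point. The optimised structure has an H4-C7 distance of 1.40 Å at the transition state. The forecast of 1.45 Å for H4-C7 is 0.05 Å longer than the calculated value and counts as a hit. On the nitrogen side it shows an H5-N9 distance of 1.46 Å. The forecast of 1.60 Å for H5-N9 is 0.14 Å longer than the calculated value. The forming bonds end at an H4-C7 distance of 1.11 Å at the product end of the path and an H5-N9 distance of 1.01 Å. The bonds that break start from a B4-H4 distance of 1.23 Å at the reactant end of the path and an H5-N5 distance of 1.04 Å. At the transition state they stand at a B4-H4 distance of 1.39 Å at the transition state and an H5-N5 distance of 1.16 Å.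

The electronic side of the same structure comes from bond orders. The bond orders are of Wiberg's kind, in the IAO basis, at B3LYP-D3(BJ)/def2-SVP. The forming bonds appear with H4-C7 with a bond order of 0.43 at the transition state and H5-N9 with a bond order of 0.30. The breaking bonds keep B4-H4 with a bond order of 0.51 and H5-N5 with a bond order of 0.59. Between the heavy atoms the computed structure has C7-N9 with a bond order of 1.39 and B4-N5 with a bond order of 0.92. On the hydrogen moving to carbon, H4-C7 has covered 45% of the way to its product bond order, and B4-H4 has covered 48% of the way to its product bond order. On the hydrogen moving to nitrogen, H5-N9 has covered 25% of the way to its product bond order, and H5-N5 has covered 26% of the way to its product bond order. On average the four forming and breaking bonds stand at 36% of their change in bond order. The blind forecast that the transition state would be central does not hold: the saddle point is early.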